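What is the barrier of the step drawn below, how far and which way is it corrected, and what margin belongs to a further step of its class?

On the left of `C/[N:4]=[CH:2]/[C:3](C(F)(F)F)=[CH:9]\[O:8][SiH:5](C)C>>C[N:4](/[CH:2]=[C:3](/C(F)(F)F)[CH:9]=[O:8])[SiH:5](C)C`, Si5 bears one hydrogen and two methyl groups and sits on O8, N4 bears a methyl group, and C3, between C2 and C9, bears a trifluoromethyl group. The step drawn here, read from left to right, is a 1,5-shift of a silyl group from oxygen to nitrogen.

The reactant is an imine and a silyl enol ether in one open chain: N4 is double-bonded to C2, C2 is joined to C3, C3 is double-bonded to C9, and C9 carries O8. C2 and C9 each bear one hydrogen. At silicon, N4-Si5 forms and O8-Si5 breaks. Along the chain, N4-C2 drops to a single bond, C2-C3 rises to a double bond, C3-C9 drops to a single bond, and C9-O8 rises to a double bond. The product `C[N:4](/[CH:2]=[C:3](\[CH:9]=[O:8])C(F)(F)F)[SiH:5](C)C` has an aldehyde group at C9, and N4 now bears the silyl group, the methyl group and C2.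

One level throughout, B3LYP-D3(BJ)/def2-SVP, gas phase, geometries and harmonic frequencies included; in this class one molecule passes through the saddle point; each barrier is taken from the reactant at its lowest located minimum. To the electronic barrier is added the change in zero-point energy, the energy that a molecule's vibrations keep even at absolute zero. This step's barrier goes from 3.8 kcal/mol in electronic energy to 4.3 kcal/mol with zero-point energy: by +0.5 kcal/mol. Counted over 65 of the class's steps, the correction has a median of +0.5 kcal/mol; the middle four fifths reach from +0.3 kcal/mol to +0.8 kcal/mol; the step told here lies inside that range. On a further step of the class add 0.5 kcal/mol to the electronic barrier and keep a margin of 0.3 kcal/mol: that held in at least four of five counted steps. For this step the sum is 4.3 kcal/mol, the computed barrier 4.3 kcal/mol: a gap of 0.0 kcal/mol, inside the margin.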